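The drawing runs `C/[CH:5]=[CH:7]/[CH2:8][SiH:1](C)C>>C[C@@H:5]([CH:7]=[CH2:8])[SiH:1](C)C`, with one hydrogen and two methyl groups on Si1, and one hydrogen and a methyl group on C5.

As drawn, from left to right, this step is a 1,3-silyl shift of an allylsilane.

What is each molecule? The reactant is a silane whose silicon carries a four-carbon chain through the methylene carbon C8; in that chain C5 and C7 share a double bond, drawn trans. The product is also a silane, with its silicon on C5 of a chain in which C7 and C8 share the double bond, and C8 is a methylene end.

Which bonds change? The Si1-C5 bond is new on the product side, and the Si1-C8 bond is gone. C7-C5 drops to a single bond. C8-C7 rises to a double bond.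

What surrounds C5 in the product? Its partners are Si1, the methyl group, one hydrogen and C7: four different partners, and C5 is drawn as a stereocentre.

Each reaction energy is taken between the reactant and the product, each at its lowest located minimum; the energies are electronic, in the gas phase; one set of geometries, optimised at B3LYP-D3(BJ)/def2-SVP, serves both levels.

For this step the calculation gives a reaction energy of 5.0 kcal/mol at B3LYP/def2-SVP and of 3.6 kcal/mol at B3LYP-D3(BJ)/def2-SVP; the shift is -1.4 kcal/mol.

For this class (227 counted steps), the median shift is -2.0 kcal/mol and eight of ten fall between -2.8 kcal/mol and -0.7 kcal/mol; among those counted, this step lies inside that span.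

Given a further step of the class, the estimate of the reaction energy at B3LYP-D3(BJ)/def2-SVP is the value at B3LYP/def2-SVP less 2.0 kcal/mol; the margin is 1.3 kcal/mol, that span's farthest reach from its median; it is the shift's spread that the margin measures: how near either level comes to the true value is another matter.

Worked on this step, 5.0 kcal/mol less 2.0 kcal/mol makes 3.0 kcal/mol; the calculation at B3LYP-D3(BJ)/def2-SVP has 3.6 kcal/mol; the difference, 0.6 kcal/mol, is inside the margin.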